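I start with what is drawn. The reactant is `c1ccc(O[C:1]2=[CH:6][C@@H:5]3CC[C@H:4]2[C:7]3=[O:9])cc1`. A carbonyl carbon, C7, carries O9 and bridges two ring carbons, C4 and C5. On one side these bridgeheads are joined by a chain of two methylene groups. On the other side they are joined through C1 and C6, which share a double bond. C1 bears a phenoxy group. C6 bears only hydrogen. C4 sits next to C1, and C5 sits next to C6.

Now the products: `[O+:9]#[C-:7]` and `c1ccc(O[C:1]2=[CH:4]CC[CH:5]=[CH:6]2)cc1`. C7 and O9 leave as carbon monoxide. That means C5-C7 breaks and C4-C7 breaks. In the ring that remains, C5-C6 rises to a double bond and C1-C4 rises to a double bond. C6-C1 drops to a single bond, and in the departing carbon monoxide C7-O9 rises to a triple bond. I have a diene with the phenoxy group still on C1.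

What would one expect from the drawing alone? The forecaster reasoned that the phenoxy group makes the two bridge bonds unequal. It reasoned that positive character on C5 could be passed through C6 to C1 and on to the ether oxygen. The forecaster thought that C4 would lack such a relay. It therefore expected C5-C7 to give way before C4-C7. The forecaster pictured a path in two stages, with the second bond expected to go only past the saddle point. The forecaster argued that two bonds should have to weaken on a strongly energy-releasing path, and it expected a central transition state. For the barrier, the forecaster assumed that the oxygen substituent would ease the loss of carbon monoxide.

Now I walk the path. I fix my conventions. For all that comes next, energies are given in electronic energy at B3LYP-D3(BJ)/def2-SVP in the gas phase, unless something else is named, and a barrier is counted from the minimum at the reactant end of the path. Also, the charges are IAO charges and the bond orders are of Wiberg's kind, in the IAO basis.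

I watch the two bonds from C7 to the bridgeheads, side by side. On the way up, at 23% of the stretch of the path in which the bonds change the electronic energy at B3LYP-D3(BJ)/def2-SVP in the gas phase is 22.3 kcal/mol above the minimum at the reactant end of the path, with C5-C7 at 1.83 Å (bond order 0.72), C4-C7 at 1.85 Å (0.69).

Where is the top? I note that the transition state comes at 48% of the stretch of the path in which the bonds change. The climb comes out as a barrier in electronic energy above the minimum at the reactant end of the path at B3LYP-D3(BJ)/def2-SVP in the gas phase that comes to 32.6 kcal/mol. Beside it stands a barrier in electronic energy above the minimum at the reactant end of the path at ωB97M-V/def2-TZVP//B3LYP-D3(BJ)/def2-SVP in the gas phase that comes to 36.1 kcal/mol. On the height, the blind forecast of 30.0 kcal/mol for the barrier in electronic energy above the minimum at the reactant end of the path at B3LYP-D3(BJ)/def2-SVP in the gas phase came out 2.6 kcal/mol too low. As for the place of the saddle point, the blind forecast that the transition state would be central holds: judged by how far the bond changes have come, the transition state is central.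

How do the two bridge bonds compare at that point? The computed bond orders say that C4-C7 and C5-C7 are about equally far along at the transition state. I also check the midpoint of each bond's change. For one, C5-C7 reaches half of its change at 44% of the stretch of the path in which the bonds change. For the other, C4-C7 reaches half of its change at 44% of that stretch. Concerning the sequence, the blind forecast that C5-C7 would change before C4-C7 along the path does not hold: along the path C4-C7 and C5-C7 change together.

I move on past the top and look at the same two bonds again, now with carbon monoxide departing. There, at 73% of the stretch of the path in which the bonds change the electronic energy at B3LYP-D3(BJ)/def2-SVP in the gas phase is 26.5 kcal/mol above the minimum at the reactant end of the path, with C5-C7 at 2.37 Å (bond order 0.15), C4-C7 at 2.36 Å (0.16).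

One question is left: the shape of the whole path. The blind forecast that the path would run in two stages does not hold: the path runs in one stage.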